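`COc1ccc([C:5]2=[CH:9][C@H:2]3[O:7][C:11](=O)[C@:8]2(Cl)[CH:10]=[CH:4]3)cc1>>O=[C:11]=[O:7].COc1ccc(-[c:5]2[c:8](Cl)[cH:10][cH:4][cH:2][cH:9]2)cc1`

`CC(C)(C)[C:5]1=[CH:9][C@@H:2]2[O:7][C:11](=O)[C@@:8]1(Cl)[CH:10]=[CH:4]2>>O=[C:11]=[O:7].CC(C)(C)[c:5]1[c:8](Cl)[cH:10][cH:4][cH:2][cH:9]1`

Taken from left to right as drawn, each of the two reactions is a retro-Diels-Alder loss of carbon dioxide from the bicyclic adduct of a 2-pyrone and an alkyne.

A single group separates the two reactions: on C5, the 4-methoxyphenyl member carries a 4-methoxyphenyl group where the tert-butyl member carries a tert-butyl group. The atom labels are the same in both members, and the account of the bonds applies to each. The left-hand side is one molecule, a bicyclic adduct with C2 and C8 as its bridgeheads. Three bridges of two atoms each join these bridgeheads: C5 and C9, which share a double bond; C10 and C4, which share another; and O7 and the carbonyl carbon C11. C8 also bears chlorine. The right-hand side is two molecules: carbon dioxide, made up of C11, O7 and the carbonyl oxygen, and a chlorinated benzene ring built from C5, C8, C10, C4, C2 and C9.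

Two bonds of the left-hand side are gone on the right-hand side: C8-C11 and C2-O7. Every bond in the products joins atoms that are already bonded in the reactant. O7-C11 rises to a double bond. C8-C10, C8-C5, C4-C2 and C2-C9 gain double-bond character, and the double bonds C5-C9 and C10-C4 are bonds of the benzene ring on the right-hand side.

The changed group is bonded to C5 on both sides. C5 is an end of C8-C5 and of C5-C9. It is next to C8, an end of the broken C8-C11, and two bonds from C2, an end of the broken C2-O7. On the right-hand side, the group stands on the ring carbon next to the chlorine-bearing C8.

A difference of 1.0 kcal/mol or less is too close to call; above that, the lower reaction energy is the more negative or less positive one; the four reaction energies are electronic energies, computed for the gas phase; the structures of reactants and products were optimised once, at B3LYP-D3(BJ)/def2-SVP, and both levels use them; right-hand side less left-hand side, taken between the separate, relaxed molecules of the two sides: that is either member's reaction energy.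

For the reaction energy at B3LYP-D3(BJ)/def2-SVP the calculation returns -51.1 kcal/mol for the 4-methoxyphenyl member and -49.1 kcal/mol for the tert-butyl member, so that the 4-methoxyphenyl member lies 2.0 kcal/mol lower.

At B3LYP-D3(BJ)/def2-TZVP the reaction energy of the 4-methoxyphenyl member is -56.8 kcal/mol and that of the tert-butyl member -54.9 kcal/mol: a difference of 1.9 kcal/mol, and the 4-methoxyphenyl member lies lower.

The tert-butyl member's reaction energy less the 4-methoxyphenyl member's equals the energy of an exchange on paper, in which the tert-butyl member's reaction runs forwards and the 4-methoxyphenyl member's backwards.

As the level changes, the 4-methoxyphenyl member's reaction energy shifts by -5.7 kcal/mol, the tert-butyl member's by -5.8 kcal/mol; the difference between the two changes by 0.1 kcal/mol, from +2.0 kcal/mol to +1.9 kcal/mol.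

In this class, where 329 pairs of 247 reactions are counted, by size, reaction energies shift by 5.4 kcal/mol in the median and differences change by 0.3 kcal/mol; eight in ten differences change by no more than 0.5 kcal/mol; of 250 pairs with a lower member at B3LYP-D3(BJ)/def2-SVP, that member is still the lower at B3LYP-D3(BJ)/def2-TZVP in 231, the other one in none, and the call is too close in 19; this pair was itself counted for the class.

For one more pair from the class, take the difference at B3LYP-D3(BJ)/def2-TZVP to be its value at B3LYP-D3(BJ)/def2-SVP: within 0.5 kcal/mol of that value eight times out of ten; the lower member stays the lower in 231 of 250 pairs that can be ranked; single reaction energies are shifted at least twice as much, 5.4 kcal/mol against 0.3 kcal/mol in the median; the counts compare one setting with the other and give no verdict on either level.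

The rule, applied to this pair, misses by 0.1 kcal/mol, within the 0.5 kcal/mol allowed; the ranking is the same both times: the 4-methoxyphenyl member lies lower at B3LYP-D3(BJ)/def2-SVP and at B3LYP-D3(BJ)/def2-TZVP.

How often such an estimate holds was counted on some computed cases of the class; for further cases it may hold less often.

B3LYP-D3(BJ)/def2-TZVP puts the reaction energies too low: on the same geometries ωB97M-V/def2-TZVP gives -47.3 kcal/mol for the 4-methoxyphenyl member and -45.1 kcal/mol for the tert-butyl member.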